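`[H]/[N:3]=[CH:5]/[CH:9](OC)[OH:4]`

Six atoms carry every change in this step, and at the saddle point they form one ring: H9, C9, O4, H4, N3 and C5. The reactant `[H]/[N:3]=[CH:5]/[CH:9]([OH:4])OC` holds an imine whose carbon C5 is joined to C9, and C9 bears a methoxy group, the hydroxyl oxygen O4 and the hydrogen H9. The product `CO[C:9](=[O:4])[CH2:5][NH2:3]` is a methyl ester with an amino group on the neighbouring carbon. Reading one structure against the other, two hydrogens change places. C9-H9 breaks and C5-H9 forms, which moves H9 from one carbon to its neighbour. O4-H4 breaks and N3-H4 forms, which carries the hydroxyl hydrogen to nitrogen. Around these transfers, C9-O4 rises to a double bond and C5-N3 drops to a single bond. With labels the whole step is `[H]/[N:3]=[CH:5]/[CH:9](OC)[OH:4]>>CO[C:9](=[O:4])[CH2:5][NH2:3]`.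

The saddle point and the minima on both sides of it were optimised at B3LYP-D3(BJ)/def2-SVP; each further level enters as a single point on those structures. A word on conventions comes before any energy: unless something else is named, an energy here is an electronic energy at B3LYP-D3(BJ)/def2-SVP in the gas phase, and a barrier is counted from the minimum at the reactant end of the path. How high is the climb through the ring, and what does the step release? For the climb the calculation gives a 38.0 kcal/mol barrier in electronic energy above the minimum at the reactant end of the path at B3LYP-D3(BJ)/def2-SVP in the gas phase. For the balance between the two ends it gives a reaction energy in electronic energy between the minima at the two ends of the path at B3LYP-D3(BJ)/def2-SVP in the gas phase that comes to -16.0 kcal/mol.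

How far does each number move when the level changes? The nearest relative by name lacks the dispersion term, and there the calculation gives a 38.3 kcal/mol barrier in electronic energy above the minimum at the reactant end of the path at B3LYP/def2-SVP//B3LYP-D3(BJ)/def2-SVP in the gas phase. As for the term itself, at B3LYP-D3(BJ)/def2-SVP, in electronic energy, the D3(BJ) dispersion term moves the barrier, counted from the minimum at the reactant end of the path, by 0.4 kcal/mol, which counts as about the same. The same level yields a reaction energy in electronic energy between the minima at the two ends of the path at B3LYP/def2-SVP//B3LYP-D3(BJ)/def2-SVP in the gas phase that comes to -15.7 kcal/mol.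

The next level in the series gives a 42.3 kcal/mol barrier in electronic energy above the minimum at the reactant end of the path at M06-2X/def2-TZVP//B3LYP-D3(BJ)/def2-SVP in the gas phase. Set against the level of the geometry, in electronic energy in the gas phase, the change from B3LYP-D3(BJ)/def2-SVP to M06-2X/def2-TZVP//B3LYP-D3(BJ)/def2-SVP raises the barrier, counted from the minimum at the reactant end of the path, by 4.3 kcal/mol. Its companion value is a reaction energy in electronic energy between the minima at the two ends of the path at M06-2X/def2-TZVP//B3LYP-D3(BJ)/def2-SVP in the gas phase that comes to -14.7 kcal/mol.

The remaining level gives a 40.9 kcal/mol barrier in electronic energy above the minimum at the reactant end of the path at ωB97M-V/def2-TZVP//B3LYP-D3(BJ)/def2-SVP in the gas phase. Here, in electronic energy in the gas phase, the change from B3LYP-D3(BJ)/def2-SVP to ωB97M-V/def2-TZVP//B3LYP-D3(BJ)/def2-SVP raises the barrier, counted from the minimum at the reactant end of the path, by 2.9 kcal/mol. For the two ends of the path the calculation gives a reaction energy in electronic energy between the minima at the two ends of the path at ωB97M-V/def2-TZVP//B3LYP-D3(BJ)/def2-SVP in the gas phase that comes to -15.5 kcal/mol.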